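One group separates the two reactions. The fluoro member starts from the aldehyde `O=CCF`, the isopropoxy member from `CC(C)OCC=O`, and fluorine gives way to an isopropoxy group on the carbon joined to the carbonyl carbon. Everything else stays in place, including the partner `CO[c:9]1[cH:6][cH:4]o[cH:1]1`, a five-membered ring with a methoxy group on C9, and with C1 and C4 on either side of the ring oxygen.

Where does the changed group stand relative to the reacting atoms? The fluoro reaction is drawn as `CO[c:9]1[cH:6][cH:4]o[cH:1]1.FC[CH:7]=[O:8]>>CO[C:9]1=[CH:6][C@@H:4]2O[C@H:1]1[O:8][C@H:7]2CF`, and the isopropoxy one differs from it only in the group. Two bonds form, C4-C7 and C1-O8. C7-O8, C1-C9 and C4-C6 drop to single bonds, and C6-C9 rises to a double bond. The group stands next to C7, an atom that gains a bond, and on no reacting atom itself.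

What happens to the barrier when the group is exchanged? Energies are given in electronic energy at ωB97M-V/def2-TZVP//B3LYP-D3(BJ)/def2-SVP in the gas phase and a barrier is counted from the separated molecules, unless something else is named. In the calculation, from the fluoro member to the isopropoxy member the barrier in electronic energy above the separated molecules at ωB97M-V/def2-TZVP//B3LYP-D3(BJ)/def2-SVP in the gas phase goes up by 1.9 kcal/mol, from 20.9 kcal/mol to 22.8 kcal/mol.

What do the two transition states look like? In the fluoro member the reacting atoms form a ring of six atoms, exo. In the isopropoxy member they form a ring of six atoms, exo. The bond orders are of Wiberg's kind, in the IAO basis, at B3LYP-D3(BJ)/def2-SVP.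

The group stands next to C7, and the bond to ask about is the one C7 receives. How does C4-C7 compare with C1-O8 in each member? Of these two bonds, C4-C7 is further along than C1-O8 at the transition state of the fluoro member, and C4-C7 is further along than C1-O8 at the transition state of the isopropoxy member.

How far have the two bonds come, and how evenly? The two members are about the same in the mean share of their change in bond order that the two forming bonds have made, the share of its change in bond order that C4-C7 has made, the share of its change in bond order that C1-O8 has made and the synchronicity, all at the transition state. And where on the path does each saddle point stand? The transition state is central in both members.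

Where does the step end? Each product holds both new bonds, with fluorine or the isopropoxy group on the carbon joined to C7. For the two finished reactions, the reaction energy in electronic energy between the separate, relaxed molecules of the two sides at ωB97M-V/def2-TZVP//B3LYP-D3(BJ)/def2-SVP in the gas phase for the isopropoxy member, -5.9 kcal/mol, is higher than that for the fluoro member, -7.5 kcal/mol.

How far does the effect of the group hang on the method? The geometries come from a method of their own, and there the barrier in electronic energy above the separated molecules at B3LYP-D3(BJ)/def2-SVP in the gas phase for the isopropoxy member, 20.3 kcal/mol, is higher than that for the fluoro member, 18.1 kcal/mol.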